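The azide `C[N:7]=[N+:6]=[N-:1]` has two different ends. N7 carries the methyl group, N1 carries no substituent, and N6 stands between them. The alkene `CS(=O)(=O)[C:2](C)=[CH2:3]` has two different ends as well: C2 bears a methyl group and the methylsulfonyl group, and C3 is a plain methylene end.

Two orientations of the partners are open. One, drawn as `C[N:7]=[N+:6]=[N-:1].CS(=O)(=O)[C:2](C)=[CH2:3]>>CS(=O)(=O)[C@:2]1(C)[N:1]=[N:6][N:7](C)[CH2:3]1`, is the substituted carbon at terminal nitrogen path: N7-C3 forms and N1-C2 forms. The other, drawn as `C[N:7]=[N+:6]=[N-:1].CS(=O)(=O)[C:2](C)=[CH2:3]>>CS(=O)(=O)[C@:2]1(C)[N:7](C)[N:6]=[N:1][CH2:3]1`, is the substituted carbon at substituted nitrogen path: N7-C2 forms and N1-C3 forms. On either path N7-N6 drops to a single bond, and so does C3-C2. Each product is a ring of five atoms, with N7, N6 and N1 in a row and the two alkene carbons completing it. In the product of the substituted carbon at substituted nitrogen path, C2 and N7 are neighbours in the ring. In the product of the other path, C2 is bonded to N1 and N7 to C3.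

The forecaster reasoned that the sulfonyl group on C2 would make the alkene electron-poor. It reasoned that the filled orbital of the azide would then meet the empty orbital of the alkene. The forecaster mistakenly thought that the filled orbital would sit mainly on N1, though in an azide that orbital is larger on the substituted nitrogen, here N7. It reasoned that the empty orbital would lean toward C3, since the sulfonyl group would pull density away from that remote end. On the forecaster's mistaken view of the azide, that match should pair N1 with C3 and N7 with C2. The forecaster thought that the two groups on C2 and the methyl on N7 would pull the other way. The forecaster judged that this effect should only trim the margin, since the contact between N7 and C2 would still be long in the transition state. The forecaster expected that the substituted carbon at substituted nitrogen path would have the lower barrier.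

Here the level is ωB97M-V/def2-TZVP//B3LYP-D3(BJ)/def2-SVP in the gas phase, energies are told in electronic energy and a barrier is measured from the separated molecules, save where something else is named. The blind forecast that the substituted carbon at substituted nitrogen path would have the lower barrier does not hold: the barrier in electronic energy above the separated molecules at ωB97M-V/def2-TZVP//B3LYP-D3(BJ)/def2-SVP in the gas phase on the substituted carbon at terminal nitrogen path, 16.2 kcal/mol, and that on the substituted carbon at substituted nitrogen path, 15.6 kcal/mol, are about the same.

The two saddle points can now be looked at in turn. Each holds a ring of five reacting atoms, N1, N6, N7, C2 and C3. Where N1 meets C2, N1-C2 at the transition state of the substituted carbon at terminal nitrogen path, 2.24 Å, is longer than N7-C3, 2.09 Å. Where N1 meets C3, N1-C3 at the transition state of the substituted carbon at substituted nitrogen path, 2.02 Å, is shorter than N7-C2, 2.14 Å. The bond orders are of Wiberg's kind, in the IAO basis and the charges are IAO charges, at B3LYP-D3(BJ)/def2-SVP. As for position along the reaction coordinate, the transition state is early in both paths.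

Now the barriers side by side: the barrier in electronic energy above the separated molecules at ωB97M-V/def2-TZVP//B3LYP-D3(BJ)/def2-SVP in the gas phase of the substituted carbon at substituted nitrogen path and that of the substituted carbon at terminal nitrogen path lie 0.6 kcal/mol apart, which counts as about the same. The substituted carbon at substituted nitrogen path and the substituted carbon at terminal nitrogen path lie too close to name a winner.

One atom can be compared directly across the two saddle points. For the nitrogen with the methyl group, the charge on N7 at the transition state of the substituted carbon at terminal nitrogen path, -0.17 e, and that at the transition state of the substituted carbon at substituted nitrogen path, -0.19 e, are about the same. The alkene carbons come next. The saddle point with N1 on C2 shows C3 with a charge of -0.24 e at the transition state of the substituted carbon at terminal nitrogen path and C2 with a charge of -0.22 e. The saddle point with N1 on C3 shows C2 with a charge of -0.18 e at the transition state of the substituted carbon at substituted nitrogen path and C3 with a charge of -0.29 e.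

Beyond the saddle points lie the two ring products. For these, the reaction energy in electronic energy between the separate, relaxed molecules of the two sides at ωB97M-V/def2-TZVP//B3LYP-D3(BJ)/def2-SVP in the gas phase on the substituted carbon at terminal nitrogen path, -33.2 kcal/mol, and that on the substituted carbon at substituted nitrogen path, -32.9 kcal/mol, are about the same. A second look at the barriers remains: the barrier in electronic energy above the separated molecules at B3LYP-D3(BJ)/def2-SVP in the gas phase on the substituted carbon at terminal nitrogen path, 9.8 kcal/mol, is higher than that on the substituted carbon at substituted nitrogen path, 7.5 kcal/mol.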